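`C[C:1](C)=[N+:6]=[N-:7].CS[C:2](C)=[CH2:3]`

Five atoms carry the whole change: C1, N6 and N7 of `CC(C)=[N+]=[N-]` and C2 and C3 of `C=C(C)SC` lie in one ring at the saddle point. With labels the step reads `C[C:1](C)=[N+:6]=[N-:7].CS[C:2](C)=[CH2:3]>>CS[C@@:2]1(C)[N:7]=[N:6][C:1](C)(C)[CH2:3]1`. C1 bears two methyl groups and is the carbon end of the three-atom unit; N7 is its terminal nitrogen and carries the formal negative charge, while N6 in the middle carries the positive one. In the alkene, C2 holds a methyl group and the methylthio group, and C3 is the methylene end. C1-C3 forms and N7-C2 forms, so the sulfur-bearing carbon is joined to nitrogen and the methylene carbon to the dimethyl-substituted carbon. C1-N6 drops to a single bond and C3-C2 drops to a single bond. The product `CS[C@:2]1(C)[CH2:3][C:1](C)(C)[N:6]=[N:7]1` is a ring of five members in which both formal charges are gone and C2 has become a stereocentre.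

Two molecules become one, two double bonds are given up and two single bonds are made. How high is the saddle point, and how does that height depend on the level at which it is evaluated? The structures of the saddle point and of the minima on both sides were optimised once, and every other level is a single point on those structures. For the energies, the level is B3LYP-D3(BJ)/def2-SVP in the gas phase and the energies are given in electronic energy, unless something else is named; a barrier is counted from the separated molecules. The optimisation itself yields a barrier of 7.9 kcal/mol in electronic energy above the separated molecules at B3LYP-D3(BJ)/def2-SVP in the gas phase, and the ring closure has a reaction energy in electronic energy between the separate, relaxed molecules of the two sides at B3LYP-D3(BJ)/def2-SVP in the gas phase that comes to -37.9 kcal/mol.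

The other three levels are taken in order of basis set. With the basis set of the optimisation kept, the single points give a barrier of 11.4 kcal/mol in electronic energy above the separated molecules at ωB97X-D/def2-SVP//B3LYP-D3(BJ)/def2-SVP in the gas phase; going from B3LYP-D3(BJ)/def2-SVP to ωB97X-D/def2-SVP//B3LYP-D3(BJ)/def2-SVP, in electronic energy in the gas phase, raises the barrier, counted from the separated molecules, by 3.5 kcal/mol. This level has a reaction energy in electronic energy between the separate, relaxed molecules of the two sides at ωB97X-D/def2-SVP//B3LYP-D3(BJ)/def2-SVP in the gas phase that comes to -44.5 kcal/mol. The next basis set leads to a barrier of 11.6 kcal/mol in electronic energy above the separated molecules at ωB97X-D/6-311+G(d,p)//B3LYP-D3(BJ)/def2-SVP in the gas phase. As for the change, going from B3LYP-D3(BJ)/def2-SVP to ωB97X-D/6-311+G(d,p)//B3LYP-D3(BJ)/def2-SVP, in electronic energy in the gas phase, raises the barrier, counted from the separated molecules, by 3.7 kcal/mol. Beside it stands a reaction energy in electronic energy between the separate, relaxed molecules of the two sides at ωB97X-D/6-311+G(d,p)//B3LYP-D3(BJ)/def2-SVP in the gas phase that comes to -43.6 kcal/mol. What does the remaining basis set give? The saddle point then has a barrier of 14.1 kcal/mol in electronic energy above the separated molecules at ωB97X-D/def2-TZVP//B3LYP-D3(BJ)/def2-SVP in the gas phase, with a reaction energy in electronic energy between the separate, relaxed molecules of the two sides at ωB97X-D/def2-TZVP//B3LYP-D3(BJ)/def2-SVP in the gas phase that comes to -40.0 kcal/mol. Against the level of the geometry, going from B3LYP-D3(BJ)/def2-SVP to ωB97X-D/def2-TZVP//B3LYP-D3(BJ)/def2-SVP, in electronic energy in the gas phase, raises the barrier, counted from the separated molecules, by 6.3 kcal/mol.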